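`C[S:7]C.CC[CH:9](CC)[Br:5]`

S7-C9 forms and C9-Br5 breaks in the step drawn as `C[S:7]C.CC[CH:9](CC)[Br:5]>>CC[CH:9](CC)[S+:7](C)C.[Br-:5]`. As drawn, from left to right, this step is a bimolecular alkylation of a sulfide by an alkyl halide to a sulfonium salt. The sulfur atom S7 starts neutral, bonded to two methyl groups; the carbon C9 bears a hydrogen, two ethyl groups and the bromine Br5. On the right, S7 holds three carbon groups and a positive formal charge, and Br5 stands apart as a bromide anion. Two neutral molecules have become a cation and an anion.

One saddle point connects these two sides, and it can carry several numbers. How high is it, and above what? From which starting point is the count made, and how far does the figure move when that starting point changes? How far does it move when the same geometries are taken to other levels of theory?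

The level is ωB97M-V/def2-TZVP//B3LYP-D3(BJ)/ma-def2-SVP (with p functions on hydrogen) in a conductor-like polarizable continuum model of acetonitrile and the energies are given in electronic energy, unless something else is named; a barrier is counted from the separated molecules; the geometries were optimised in that medium too. With that convention the calculation finds a barrier of 17.3 kcal/mol in electronic energy above the separated molecules at ωB97M-V/def2-TZVP//B3LYP-D3(BJ)/ma-def2-SVP (with p functions on hydrogen) in a conductor-like polarizable continuum model of acetonitrile.

Two partners offer two starting points: the separated molecules `CSC` and `CCC(Br)CC`, or the complex that they form on the way in. The second starting point gives the same saddle point a barrier of 20.7 kcal/mol in electronic energy above the complex of the two partners at ωB97M-V/def2-TZVP//B3LYP-D3(BJ)/ma-def2-SVP (with p functions on hydrogen) in a conductor-like polarizable continuum model of acetonitrile. How far apart do the two zeros lie? Counted from the complex of the two partners the barrier in electronic energy at B3LYP-D3(BJ)/ma-def2-SVP (with p functions on hydrogen) in a conductor-like polarizable continuum model of acetonitrile is 4.1 kcal/mol higher than counted from the separated molecules. One caution: in a basis of this size each partner borrows the other's basis functions once the two are close, which lowers the complex and the transition state by a few kcal/mol against the separated molecules (basis-set superposition).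

Turn now to the level of theory, with the structures held fixed. What does each method give for the one saddle point? The barrier in electronic energy above the separated molecules in a conductor-like polarizable continuum model of acetonitrile, always with the saddle point and the minima on both sides as optimised at B3LYP-D3(BJ)/ma-def2-SVP (with p functions on hydrogen), comes to 10.3 kcal/mol at B3LYP-D3(BJ)/ma-def2-SVP (with p functions on hydrogen), 17.7 kcal/mol at M06-2X/def2-TZVP, 17.2 kcal/mol at ωB97X-D/def2-TZVP and 17.3 kcal/mol at ωB97M-V/def2-TZVP.

Where does the step lead, once S7-C9 has formed and C9-Br5 has broken? The step ends with a -6.6 kcal/mol reaction energy in electronic energy between the minima at the two ends of the path at ωB97M-V/def2-TZVP//B3LYP-D3(BJ)/ma-def2-SVP (with p functions on hydrogen) in a conductor-like polarizable continuum model of acetonitrile. The calculation also reports a -7.3 kcal/mol reaction energy in electronic energy between the minima at the two ends of the path at B3LYP-D3(BJ)/ma-def2-SVP (with p functions on hydrogen) in a conductor-like polarizable continuum model of acetonitrile.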